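`N/N=[CH:4]/[C:2](=[C:8]=[O:9])[NH2:7]`

The bond C4-C8 has to be made and the bond C2-C4 has to be broken: what does that take in `N/N=[CH:4]/[C:2](=[C:8]=[O:9])[NH2:7]>>N/N=[CH:4]/[C:8](=[O:9])[C-:2]=[NH2+:7]`, and how high is the barrier of the step? What changes in this step is this: a carbon-carbon bond forms, a carbon-carbon bond breaks, a carbon-nitrogen single bond becomes a double bond and a carbon-carbon double bond becomes a single bond; the class of this step holds steps that start from one molecule, taken from a public data set and computed anew, that share one pattern of such changes with it. Membership goes by the changing bonds and by which of them share an atom, not by what else the molecule bears; the largest member has 10 non-hydrogen atoms. The reactant is a neutral ketene: C8 stands between C2 and O9, with a double bond to each as drawn. C2 bears the amino group of N7 and the hydrazone carbon C4. C4 carries one hydrogen and a double bond to a nitrogen, and that nitrogen carries a second amino group. C2-C4 breaks and C4-C8 forms: the hydrazone unit leaves C2 and stands on C8. C2-N7 rises to a double bond and C2-C8 drops to a single bond. At the saddle point the three atoms C2, C4 and C8 form a ring, and N7 and O9 lie outside it. The product carries two formal charges of opposite sign: C8 is now a ketone carbon bearing O9, C2 and C4; C2 bears C8 and N7 and no hydrogen, with a formal negative charge; N7, with two hydrogens, has a formal positive charge. Both barriers count from the minimum at the reactant end of the path, at B3LYP-D3(BJ)/def2-SVP, with geometries and harmonic frequencies of that level, as an ideal gas at 298.15 K and 1 atm; in this class one molecule passes through the saddle point. Zero-point energy, thermal enthalpy and entropy all change on the way up; the first two changes, and minus the temperature times the third, make the electronic barrier a free energy of activation. The electronic barrier of this step, 44.6 kcal/mol, becomes 43.2 kcal/mol in free energy: the correction amounts to -1.4 kcal/mol. Over 110 counted steps of the class: a median correction of -1.6 kcal/mol, -2.5 kcal/mol to -0.8 kcal/mol for four in five; this step's correction lies inside that range. For a further step of the class: its electronic barrier less 1.6 kcal/mol, margin 0.9 kcal/mol: enough in at least four of five counted steps. What the median correction gives here, 43.0 kcal/mol, misses the computed 43.2 kcal/mol by 0.2 kcal/mol: inside the margin.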